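Notes to self on the cyano shift in `COC(=O)CC(O)C#N`, set up as a blind estimate checked against the calculation. The forecaster could see the two drawn structures, the list of bonds that change, and the method and medium. No energy, no length and no bond order from the calculation was in front of it.

What the structures say on their own. The reactant `CO[C:6](C[CH:4]([C:7]#N)[OH:1])=[O:5]` carries a hydroxyl group and a cyano group on C4, and a methylene group links C4 to the ester carbon C6. In the product `CO[C:6](C[CH:4]=[O:1])([OH:5])[C:7]#N` the cyano group sits on C6. C4-C7 breaks and C6-C7 forms. The proton H1 changes oxygen in the same step: O1-H1 breaks and O5-H1 forms. C4-O1 rises to a double bond, which leaves an aldehyde at C4. C6-O5 drops to a single bond, and C6 ends up with four single bonds, to a methoxy group, a hydroxyl group, the cyano group and the methylene group. The reacting atoms O1, H1, O5, C6, C7 and C4 close a ring of six atoms at the transition state.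

Now the forecast. The forecaster reasoned that the six-membered arrangement would be workable as a geometry. It reasoned that C7 would have to bridge C4 and C6 through one and the same carbon while the nitrile stayed roughly linear, so that both partial carbon-carbon bonds should be stretched and weak. The forecaster pictured the migrating group as close to a free cyanide next to a carbonyl group that was close to protonated, and it expected this charge separation to cost energy with no solvent around. The barrier it guessed came from these two points. On the position of the transition state, the forecaster judged the product to be the poorer of the two minima, because an ester and a cyanohydrin would be traded for an aldehyde and a tetrahedral carbon with three heteroatom-type groups. From that the forecaster concluded that the transition state should be late, with the proton expected to lie mainly on O5. For the two carbon-carbon distances it expected the forming one to be somewhat the shorter of the pair.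

Geometry comes before energies. At the saddle point the new carbon-carbon contact is C6-C7 at 2.33 Å at the transition state, against C6-C7 at 1.51 Å at the product end of the path. On this distance: the blind forecast of 2.05 Å for C6-C7 at the transition state is 0.28 Å shorter than the calculated value. The bond that the cyano group leaves starts as C4-C7 at 1.49 Å at the reactant end of the path, and the saddle point has C4-C7 at 2.44 Å at the transition state. On this distance: the forecast of 2.10 Å for C4-C7 is 0.34 Å shorter than the calculated value. For the proton the saddle point has O5-H1 at 1.03 Å and O1-H1 at 1.57 Å. The vibrational analysis gives a single imaginary frequency of 293i cm-1, and of the stretching of the four forming and breaking bonds in the imaginary mode, C6-C7 makes up 56%.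

Next question: how far has each bond come? A convention is needed here: charges are IAO charges and bond orders are Wiberg bond orders in the IAO basis, at B3LYP-D3(BJ)/def2-SVP. By that count C6-C7 stands at 20% of its change in bond order at the transition state, while C4-C7 stands at 81% of its change in bond order. For the proton transfer, O5-H1 stands at 81% of its change in bond order and O1-H1 stands at 84% of its change in bond order. Over the whole set, the four forming and breaking bonds have made 67% of their change in bond order on average. The calculation also gives a synchronicity of 0.77 at the transition state, and the path runs in one stage. As for the sequence, along the path C6-C7 lags behind C4-C7. The cyano carbon goes from C7 with a charge of 0.10 e at the reactant end of the path to C7 with a charge of -0.30 e at the transition state. On where the saddle point sits: the blind forecast that the transition state would be late holds: this is a late transition state.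

Energies to finish. The convention for them: unless something else is named, an energy here is an electronic energy at ωB97M-V/def2-TZVP on geometries from B3LYP-D3(BJ)/def2-SVP in the gas phase, and a barrier is counted from the minimum at the reactant end of the path. The calculation gives a reaction energy in electronic energy between the minima at the two ends of the path at ωB97M-V/def2-TZVP//B3LYP-D3(BJ)/def2-SVP in the gas phase that comes to 21.0 kcal/mol. For the climb there are three functionals on one geometry. The calculation gives a barrier in electronic energy above the minimum at the reactant end of the path at B3LYP-D3(BJ)/def2-SVP in the gas phase that comes to 55.1 kcal/mol. It also gives a barrier in electronic energy above the minimum at the reactant end of the path at M06-2X/def2-TZVP//B3LYP-D3(BJ)/def2-SVP in the gas phase that comes to 58.7 kcal/mol. The third functional gives a barrier in electronic energy above the minimum at the reactant end of the path at ωB97M-V/def2-TZVP//B3LYP-D3(BJ)/def2-SVP in the gas phase that comes to 56.3 kcal/mol. On the barrier: the blind forecast of 38.0 kcal/mol for the barrier in electronic energy above the minimum at the reactant end of the path at ωB97M-V/def2-TZVP//B3LYP-D3(BJ)/def2-SVP in the gas phase lies 18.3 kcal/mol under the calculated value.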